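A: The step as drawn is `O=[CH:9][C:5](=[O:4])[NH:7]O>>O=[CH2:9].O[N:7]=[C:5]=[O:4]`. In `O=[CH:9][C:5](=[O:4])[NH:7]O` the nitrogen N7 carries a hydroxyl group and H7, and it is bonded to C5. C5 bears the carbonyl oxygen O4 and is bonded to C9, the carbon of a formyl group.

B: Which bonds change, going by the drawing?

A: C5-C9 breaks, N7-H7 breaks, C9-H7 forms, and N7-C5 rises to a double bond. H7 passes from the nitrogen to the formyl carbon, and that carbon leaves as `C=O`. N7, C5 and O4 stay in `O=C=NO`.

B: What shape does the saddle point have?

A: At the saddle point four of the five named atoms form a ring, and C5-O4, which lies outside it and is drawn double on both sides, changes only in its computed bond order.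

B: Where do the geometries come from?

A: The saddle point and the minima on both sides were optimised at B3LYP-D3(BJ)/def2-SVP, and each other level is a single point on those geometries. The level is B3LYP-D3(BJ)/def2-SVP in the gas phase and the energies are given in electronic energy, unless something else is named; a barrier is counted from the minimum at the reactant end of the path.

B: How high is the barrier at the geometry's own level? What do the other levels give for this one saddle point, and how far apart do the numbers lie?

A: At the geometry's own level the calculation gives a barrier of 82.4 kcal/mol in electronic energy above the minimum at the reactant end of the path at B3LYP-D3(BJ)/def2-SVP in the gas phase. Next comes a barrier of 82.2 kcal/mol in electronic energy above the minimum at the reactant end of the path at B3LYP/def2-SVP//B3LYP-D3(BJ)/def2-SVP in the gas phase. The following single point has a barrier of 85.8 kcal/mol in electronic energy above the minimum at the reactant end of the path at M06-2X/def2-TZVP//B3LYP-D3(BJ)/def2-SVP in the gas phase. The remaining one has a barrier of 85.0 kcal/mol in electronic energy above the minimum at the reactant end of the path at ωB97M-V/def2-TZVP//B3LYP-D3(BJ)/def2-SVP in the gas phase.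

B: And the reaction energies, in the same order of levels?

A: The geometry's own level has a 30.1 kcal/mol reaction energy in electronic energy between the minima at the two ends of the path at B3LYP-D3(BJ)/def2-SVP in the gas phase. Next comes a 28.6 kcal/mol reaction energy in electronic energy between the minima at the two ends of the path at B3LYP/def2-SVP//B3LYP-D3(BJ)/def2-SVP in the gas phase. The following single point has a 30.0 kcal/mol reaction energy in electronic energy between the minima at the two ends of the path at M06-2X/def2-TZVP//B3LYP-D3(BJ)/def2-SVP in the gas phase. The remaining one has a 30.2 kcal/mol reaction energy in electronic energy between the minima at the two ends of the path at ωB97M-V/def2-TZVP//B3LYP-D3(BJ)/def2-SVP in the gas phase.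

B: Now the shifts in the barrier. What does the dispersion term do at the geometry's own level?

A: At B3LYP-D3(BJ)/def2-SVP, in electronic energy, the D3(BJ) dispersion term moves the barrier, counted from the minimum at the reactant end of the path, by 0.3 kcal/mol, which counts as about the same.

B: And the two single points with the other basis set, taken against the geometry's own level?

A: Going from B3LYP-D3(BJ)/def2-SVP to M06-2X/def2-TZVP//B3LYP-D3(BJ)/def2-SVP, in electronic energy in the gas phase, raises the barrier, counted from the minimum at the reactant end of the path, by 3.4 kcal/mol. Then the remaining one: going from B3LYP-D3(BJ)/def2-SVP to ωB97M-V/def2-TZVP//B3LYP-D3(BJ)/def2-SVP, in electronic energy in the gas phase, raises the barrier, counted from the minimum at the reactant end of the path, by 2.6 kcal/mol.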